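The alkene `C/[CH:9]=[CH:10]/CO` carries a methyl group on C9 and a hydroxymethyl group on C10, drawn trans across the double bond, and each of these two carbons bears one hydrogen. In the peracid `C[C:3](=[O:5])[O:1][OH:6]`, the terminal oxygen O6 bears H6 and is bonded to O1. O1 is bonded to C3, which also bears a methyl group and the doubly bonded O5.

The step as drawn is `C/[CH:9]=[CH:10]/CO.C[C:3](=[O:5])[O:1][OH:6]>>C[C@@H:9]1[C@@H:10](CO)[O:6]1.C[C:3]([OH:5])=[O:1]`.

The step drawn here, read from left to right, is an epoxidation of an alkene by a peracid (the Prilezhaev reaction).

What happens at O6? The bond O6-O1 breaks, and the bond O6-H6 breaks as well. C9-O6 forms, and C10-O6 forms. This oxygen passes from the peracid to the alkene. The oxygen of the hydroxymethyl group carries no label, and none of its bonds changes.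

Where does H6 go? It stays within the peracid fragment: H6-O5 forms, joining it to the oxygen that is drawn as the carbonyl oxygen on the left of the arrow.

What becomes of the remaining bonds between the reacting atoms? C3-O5 drops to a single bond, and O1-C3 rises to a double bond. C9-C10 drops to a single bond.

What is new in the products? The molecule `C[C@@H:9]1[C@@H:10](CO)[O:6]1` holds a three-membered ring of two carbons and one oxygen. C9 now bears O6, its methyl group and one hydrogen, and C10 bears O6, its hydroxymethyl group and one hydrogen. The second product, `C[C:3]([OH:5])=[O:1]`, is acetic acid.

How high is the barrier of this step, and how does it stand among its like?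

Barriers from the separated molecules, in electronic energy, in the gas phase, on geometries optimised at B3LYP-D3(BJ)/def2-SVP. At B3LYP/def2-SVP this step's barrier is 11.5 kcal/mol, at B3LYP-D3(BJ)/def2-SVP 6.9 kcal/mol: a move by -4.6 kcal/mol. The 149 steps of its class computed alike show -4.3 kcal/mol in the median for that change, eight of ten between -5.4 kcal/mol and -3.5 kcal/mol: this step lies inside that span. The barrier at B3LYP/def2-SVP with the class's median added came within 1.1 kcal/mol of the barrier at B3LYP-D3(BJ)/def2-SVP in eight of ten or more of these steps: allow for as much on a next step of the class. Tried on this step: 7.2 kcal/mol expected, 6.9 kcal/mol found at B3LYP-D3(BJ)/def2-SVP: off by 0.3 kcal/mol, inside the allowance.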